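`CC(C)(C)[N+:9]([B-:2](Cl)(Cl)[CH2:4][CH:7]=[CH2:6])=[CH2:8]`

The ring to look at has six atoms: B2, C4, C7, C6, C8, N9. The step as drawn: `CC(C)(C)[N+:9]([B-:2](Cl)(Cl)[CH2:4][CH:7]=[CH2:6])=[CH2:8]>>CC(C)(C)[N:9]([B:2](Cl)Cl)[CH2:8][CH2:6][CH:7]=[CH2:4]`.

The step drawn here, read from left to right, is a transfer of the allyl group from boron to the imine carbon within the adduct of an allylborane with an imine, over a ring of six, giving an aminoborane.

Reading the drawing, note to self: B2 carries two chlorines, C4 of the allyl chain and N9. N9 carries the tert-butyl group and is double-bonded to C8, a methylene end. The formal plus sits on N9 and the formal minus on B2 in the reactant; the product as drawn has neither. Two bonds are at stake: C6-C8 forms and C4-B2 breaks. Around the ring, C7-C4 rises to a double bond, C6-C7 drops to a single bond, and N9-C8 drops to a single bond. B2-N9 is a single line on both sides of the drawing.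

Open questions. Which of the two bonds has come further at the saddle point? Where does that point lie between the two ends? How high is the climb, and where does the step end?

Convention for these notes: charges are IAO charges and bond orders are Wiberg bond orders in the IAO basis, at B3LYP-D3(BJ)/def2-SVP.

At the saddle point the six ring atoms lie roughly as in the chair form of cyclohexane. The optimised structure has lengths of 1.99 Å for C6-C8 and 1.80 Å for C4-B2 at the transition state, with a single imaginary frequency of 467i cm-1. The two bonds stand at a C6-C8 bond order of 0.50 at the transition state and a C4-B2 bond order of 0.65. C6-C8 has covered 49% of the way to its product bond order, and C4-B2 has covered 27% of the way to its product bond order. Along the path C4-B2 lags behind C6-C8. This is an early transition state, and along the path the bonds change in one stage.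

What about the remaining ring bonds at that point? The calculation finds a C7-C4 bond order of 1.28 at the transition state, a C6-C7 bond order of 1.43 and an N9-C8 bond order of 1.36. The link between boron and nitrogen has a B2-N9 bond order of 0.95.

Which bond carries the motion over the saddle? C6-C8 makes up 86% of the stretching of the two forming and breaking bonds in the imaginary mode.

Do the two atoms of the new bond change their charge on the way up? C6 carries a charge of -0.32 e on C6 at the reactant end of the path and a charge of -0.29 e on C6 at the transition state. C8 carries a charge of -0.05 e on C8 at the reactant end of the path and a charge of -0.09 e on C8 at the transition state.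

Now the energies: unless something else is named, barriers are counted from the minimum at the reactant end of the path and given in free energy (low modes after Grimme, 1 atm), in the gas phase, at ωB97M-V/def2-TZVP//B3LYP-D3(BJ)/def2-SVP. The calculation gives a barrier of 11.9 kcal/mol at ωB97M-V/def2-TZVP//B3LYP-D3(BJ)/def2-SVP in the gas phase, in free energy (low modes after Grimme, 1 atm), above the minimum at the reactant end of the path. The step ends with a reaction energy of -16.3 kcal/mol at ωB97M-V/def2-TZVP//B3LYP-D3(BJ)/def2-SVP in the gas phase, in free energy (low modes after Grimme, 1 atm), between the minima at the two ends of the path.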